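What do the drawn structures say before any energy is known? In `Fc1ccc(/[CH:3]=[CH:6]/[CH2:8][O:2][C:5]#[N:4])cc1` the fluorophenyl ring sits on C3, one end of the alkene; C6 is the other end, and the methylene carbon C8 carries O2 of the cyanate group. In the product `Fc1ccc([C@@H:3]([N:4]=[C:5]=[O:2])[CH:6]=[CH2:8])cc1` the ring still sits on C3, which now bears N4. N4-C3 forms and O2-C8 breaks. C6-C3 drops to a single bond and C8-C6 rises to a double bond, while C5-N4 drops from a triple to a double bond and O2-C5 rises to a double bond. The reacting atoms form a ring of six atoms at the transition state.

How high should the climb be? The forecaster reasoned that the aryl group would steady partial positive charge on the allyl part at the saddle point. It thought such rearrangements should run easily, and it expected a barrier to suit. How much energy should be set free? The forecaster judged the isocyanate the stabler group, with a stronger bond made than is given up. It expected the lost link between ring and alkene, and the change to a terminal alkene, to take something back.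

A number needs its terms stated: what follows is electronic energy at ωB97M-V/def2-TZVP on geometries from B3LYP-D3(BJ)/def2-SVP in the gas phase wherever nothing else is named, with each barrier counted from the reactant at its lowest located minimum. The saddle point then stands at a 17.6 kcal/mol barrier in electronic energy above the reactant at its lowest located minimum at ωB97M-V/def2-TZVP//B3LYP-D3(BJ)/def2-SVP in the gas phase. On the height, the blind forecast of 23.0 kcal/mol for the barrier in electronic energy above the reactant at its lowest located minimum at ωB97M-V/def2-TZVP//B3LYP-D3(BJ)/def2-SVP in the gas phase lies 5.4 kcal/mol over the calculated value. The blind forecast of -15.0 kcal/mol for the reaction energy in electronic energy between the separate, relaxed molecules of the two sides at ωB97M-V/def2-TZVP//B3LYP-D3(BJ)/def2-SVP in the gas phase lies 8.6 kcal/mol over the calculated value.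

Which other numbers describe the same saddle point? Zero-point energy is the vibrational energy that a molecule keeps even in its lowest state. With it included, going from electronic energy to electronic energy with zero-point energy at B3LYP-D3(BJ)/def2-SVP in the gas phase lowers the barrier, counted from the reactant at its lowest located minimum, by 1.3 kcal/mol. One kind further, going from electronic energy to enthalpy at B3LYP-D3(BJ)/def2-SVP in the gas phase lowers the barrier, counted from the reactant at its lowest located minimum, by 1.6 kcal/mol. What does free energy do? The harmonic count yields a 17.5 kcal/mol barrier in free energy (harmonic, 1 atm) above the reactant at its lowest located minimum at ωB97M-V/def2-TZVP//B3LYP-D3(BJ)/def2-SVP in the gas phase. Treating the low modes separately leaves a 17.0 kcal/mol barrier in free energy (low modes after Grimme, 1 atm) above the reactant at its lowest located minimum at ωB97M-V/def2-TZVP//B3LYP-D3(BJ)/def2-SVP in the gas phase. Does the standard state matter for a single molecule? There the result is a 17.0 kcal/mol barrier in free energy (low modes after Grimme, 1 M) above the reactant at its lowest located minimum at ωB97M-V/def2-TZVP//B3LYP-D3(BJ)/def2-SVP in the gas phase. And from where is the count taken? Starting on the path itself, the calculation finds a 17.6 kcal/mol barrier in electronic energy above the minimum at the reactant end of the path at ωB97M-V/def2-TZVP//B3LYP-D3(BJ)/def2-SVP in the gas phase.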